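`CC(C)[C:6]1=[CH:8][CH2:5][C:9]1=O`

Look at the four-membered ring on the left of the reaction below. C9 carries the carbonyl oxygen. C6, next to it, carries the isopropyl group and shares the ring's double bond with C8, which bears one hydrogen. C5 is the methylene carbon between C8 and C9. Now read the reaction as drawn: `CC(C)[C:6]1=[CH:8][CH2:5][C:9]1=O>>CC(C)[C:6]([CH:8]=[CH2:5])=[C:9]=O`. As drawn, from left to right, this step is an electrocyclic ring opening of a cyclobutenone to a vinylketene.

Which bonds change? Hold the two sides against each other and you can see it for yourself. C9-C5 breaks, and with it the ring is gone. C9-C6 rises to a double bond. C8-C5 rises to a double bond as well, and C6-C8 drops to a single bond.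

The saddle point and the minima on both sides were optimised at B3LYP-D3(BJ)/def2-SVP, in the gas phase. Every other level you meet here is a single point on those geometries. So you have two questions. How high is the barrier at the geometry's own level? And what does each other level give for this same saddle point?

Unless something else is named, an energy here is an electronic energy at B3LYP-D3(BJ)/def2-SVP in the gas phase, and a barrier is counted from the reactant at its lowest located minimum. Start at home: the calculation finds a barrier of 27.3 kcal/mol in electronic energy above the reactant at its lowest located minimum at B3LYP-D3(BJ)/def2-SVP in the gas phase. Now take the other levels in turn, one functional after another. The first of them gives a barrier of 27.9 kcal/mol in electronic energy above the reactant at its lowest located minimum at B3LYP/def2-SVP//B3LYP-D3(BJ)/def2-SVP in the gas phase. Next comes a barrier of 25.6 kcal/mol in electronic energy above the reactant at its lowest located minimum at B3LYP-D3(BJ)/def2-TZVP//B3LYP-D3(BJ)/def2-SVP in the gas phase. A further level yields a barrier of 30.4 kcal/mol in electronic energy above the reactant at its lowest located minimum at PBE0-D3(BJ)/def2-SVP//B3LYP-D3(BJ)/def2-SVP in the gas phase. Two levels remain, and they share one functional. One of them has a barrier of 31.5 kcal/mol in electronic energy above the reactant at its lowest located minimum at M06-2X/6-31G(d)//B3LYP-D3(BJ)/def2-SVP in the gas phase. The other has a barrier of 29.8 kcal/mol in electronic energy above the reactant at its lowest located minimum at M06-2X/6-311+G(d,p)//B3LYP-D3(BJ)/def2-SVP in the gas phase.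

What about the two ends of the step? Take the levels in the same order. At home you find a reaction energy of -1.3 kcal/mol in electronic energy between the separate, relaxed molecules of the two sides at B3LYP-D3(BJ)/def2-SVP in the gas phase. Then stands a reaction energy of -0.3 kcal/mol in electronic energy between the separate, relaxed molecules of the two sides at B3LYP/def2-SVP//B3LYP-D3(BJ)/def2-SVP in the gas phase. After it you read a reaction energy of -3.7 kcal/mol in electronic energy between the separate, relaxed molecules of the two sides at B3LYP-D3(BJ)/def2-TZVP//B3LYP-D3(BJ)/def2-SVP in the gas phase. The next entry is a reaction energy of 3.7 kcal/mol in electronic energy between the separate, relaxed molecules of the two sides at PBE0-D3(BJ)/def2-SVP//B3LYP-D3(BJ)/def2-SVP in the gas phase. Then you meet a reaction energy of 1.9 kcal/mol in electronic energy between the separate, relaxed molecules of the two sides at M06-2X/6-31G(d)//B3LYP-D3(BJ)/def2-SVP in the gas phase. The series closes with a reaction energy of -0.8 kcal/mol in electronic energy between the separate, relaxed molecules of the two sides at M06-2X/6-311+G(d,p)//B3LYP-D3(BJ)/def2-SVP in the gas phase.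

And how far does each barrier lie from the one at home? Walk through the same order once more. To begin with, going from B3LYP-D3(BJ)/def2-SVP to B3LYP/def2-SVP//B3LYP-D3(BJ)/def2-SVP, in electronic energy in the gas phase, moves the barrier, counted from the reactant at its lowest located minimum, by 0.5 kcal/mol, which counts as about the same. Next, going from B3LYP-D3(BJ)/def2-SVP to B3LYP-D3(BJ)/def2-TZVP//B3LYP-D3(BJ)/def2-SVP, in electronic energy in the gas phase, lowers the barrier, counted from the reactant at its lowest located minimum, by 1.7 kcal/mol. Then, going from B3LYP-D3(BJ)/def2-SVP to PBE0-D3(BJ)/def2-SVP//B3LYP-D3(BJ)/def2-SVP, in electronic energy in the gas phase, raises the barrier, counted from the reactant at its lowest located minimum, by 3.0 kcal/mol. For the pair that remains, going from B3LYP-D3(BJ)/def2-SVP to M06-2X/6-31G(d)//B3LYP-D3(BJ)/def2-SVP, in electronic energy in the gas phase, raises the barrier, counted from the reactant at its lowest located minimum, by 4.2 kcal/mol. And to close the pair, going from B3LYP-D3(BJ)/def2-SVP to M06-2X/6-311+G(d,p)//B3LYP-D3(BJ)/def2-SVP, in electronic energy in the gas phase, raises the barrier, counted from the reactant at its lowest located minimum, by 2.5 kcal/mol.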